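`C=C/[CH:7]=[N+:1](/C)[O-:4].C[CH:9]=[S:5]`

Let us take this step bond by bond. You have two new bonds to make, C7-S5 and O4-C9, in the reaction `C=C/[CH:7]=[N+:1](/C)[O-:4].C[CH:9]=[S:5]>>C=C[C@@H:7]1[N:1](C)[O:4][C@H:9](C)[S:5]1`. On the drawing, C7-N1 drops to a single bond and S5-C9 drops to a single bond. No pair of atoms comes apart entirely. The step drawn here, read from left to right, is a 1,3-dipolar cycloaddition of a nitrone to a thiocarbonyl group.

Now read each partner. In `C=C/[CH:7]=[N+:1](/C)[O-:4]`, C7 is double-bonded to N1, and N1 carries the positive charge, a methyl group and O4, which carries the negative charge. C7 also bears a vinyl group. In `C[CH:9]=[S:5]`, C9 is double-bonded to S5 and bears a methyl group. The chain C7, N1, O4 has three atoms, and the unit C9, S5 has two. So O4 has to bond to C9, and S5 has to bond to C7.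

The product `C=C[C@H:7]1[S:5][C@@H:9](C)[O:4][N:1]1C` holds a five-membered ring. Go round it and you meet C7, N1, O4, C9 and S5, and from S5 you are back at C7. The vinyl group on C7 and the methyl groups on N1 and C9 stay in place as substituents of that ring. The calculation follows the exo form of the transition state, with the methyl group on C9 pointing away from N1.

You now have the map of the atoms, and the path comes next. For the numbers ahead, note that unless something else is named, an energy here is an electronic energy at B3LYP-D3(BJ)/def2-SVP in the gas phase, and a barrier is counted from the complex of the two partners. Also, the bond orders are of Wiberg's kind, in the IAO basis.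

Put your eye on C7-S5 and O4-C9. 1% into the stretch of the path in which the bonds change, the electronic energy at B3LYP-D3(BJ)/def2-SVP in the gas phase stands at 0.9 kcal/mol above the complex of the two partners; C7-S5 is 2.99 Å long (bond order 0.06), O4-C9 is 2.42 Å long (0.12).

Where does the transition state lie? The transition state comes at 46% of the stretch of the path in which the bonds change.

How high does it stand? The climb comes out as a 4.3 kcal/mol barrier in electronic energy above the complex of the two partners at B3LYP-D3(BJ)/def2-SVP in the gas phase. Beside it stands a 4.9 kcal/mol barrier in electronic energy above the complex of the two partners at ωB97M-V/def2-TZVP//B3LYP-D3(BJ)/def2-SVP in the gas phase.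

How far have the two forming bonds come at that point? The two forming bonds have made 37% of their change in bond order at the transition state, on average: by that measure (under 40% early, over 60% late) it is early; where it lies on the way, in per cent of the stretch, is another measure. Along the path the bonds change in one stage.

Look again at C7-S5 and O4-C9. 75% into the stretch of the path in which the bonds change, the electronic energy at B3LYP-D3(BJ)/def2-SVP in the gas phase stands at 2.4 kcal/mol below the complex of the two partners; C7-S5 is 2.32 Å long (bond order 0.59), O4-C9 is 1.53 Å long (0.83). At 75% of that stretch the path is not yet at its end: the energy there lies 10.2 kcal/mol above the minimum at the product end of the path. The calculation gives a reaction energy of -12.6 kcal/mol in electronic energy between the minima at the two ends of the path at B3LYP-D3(BJ)/def2-SVP in the gas phase.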